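`[H]/[N:8]=[C:6](/O)C[N:5](C)[CH:3]=C`

Which bonds among N5, C6, C3 and N8 have to be made and broken in `[H]/[N:8]=[C:6](/O)C[N:5](C)[CH:3]=C>>C=[CH:3][NH:8][C:6]1(O)C[N:5]1C`? The class of this step gathers steps that start from one molecule, drawn from a public data set and recomputed at one level, in each of which, as here, two carbon-nitrogen bonds form, a carbon-nitrogen bond breaks and a carbon-nitrogen double bond becomes a single bond. Membership goes by the changing bonds and by which of them share an atom, not by what else the molecule bears; the largest member has 10 non-hydrogen atoms. Let us name them in this molecule. N5-C6 and C3-N8 are the new bonds, N5-C3 is the bond that is lost, and C6-N8 drops to a single bond. What does the reactant look like around these atoms? C6 bears a hydroxyl group and a methylene carbon, and its double bond goes to N8, which carries one hydrogen. That methylene carbon links C6 to N5, a nitrogen with three carbon neighbours: the methylene carbon, a methyl group and C3. C3 is the inner carbon of a vinyl group, with one hydrogen and a double bond to a terminal methylene. At the saddle point the reacting atoms N5, C6, N8 and C3 form a ring of four atoms. And the product? It has a new ring of three atoms, made of C6, N5 and the methylene carbon. Outside that ring, C6 bears the hydroxyl group and N8, N8 bears one hydrogen and the vinyl group through C3, and N5 bears the methyl group. Both barriers count from the minimum at the reactant end of the path, at B3LYP-D3(BJ)/def2-SVP in the gas phase, with geometries and harmonic frequencies of that level; in this class one molecule passes through the saddle point. Zero-point energy is what a molecule's vibrations keep at absolute zero; a barrier takes in its change from starting point to saddle point. With zero-point energy the barrier of this step reads 88.0 kcal/mol, in electronic energy 90.6 kcal/mol: they differ by the correction, -2.6 kcal/mol. The class is counted over 97 steps: their median correction is -1.9 kcal/mol, and four in five of them fall between -3.4 kcal/mol and -1.0 kcal/mol; the step told here lies inside that range. On a further step of the class take 1.9 kcal/mol off the electronic barrier and keep a margin of 1.5 kcal/mol: that held in at least four of five counted steps. On this step the rule predicts 88.7 kcal/mol, the calculation finds 88.0 kcal/mol, 0.7 kcal/mol away, inside the margin.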